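`N[C:9](=[O:1])/[C:6](O)=[CH:3]/N`

Question: what does replacing the hydrogen on C9 by an amino group do to the barrier of the four-membered ring closure of an amino-hydroxy enone, and what at the transition state goes with it?

Both reactants carry the same chain. C3 bears an amino group and a hydrogen and is doubly bonded to C6; C6 bears a hydroxy group and is singly bonded to C9; C9 is doubly bonded to O1. The amino member is `N[C:9](=[O:1])/[C:6](O)=[CH:3]/N` and the hydrogen member is `N/[CH:3]=[C:6](\O)[CH:9]=[O:1]`. In each, C3-O1 forms and closes a ring of four atoms, C6-C3 drops to a single bond, the bond between C9 and C6 rises to a double bond, and C9-O1 drops to a single bond. The varied group sits on C9, an atom of the ring whose two bonds inside the ring both change order, next to the attacking O1 and two bonds away from C3.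

From the structures, the forecaster reasoned that the amino group on C3 pushes electron density along the chain toward O1. It reasoned that with hydrogen on C9 nothing competes with this push, and that the carbonyl group has no extra stabilization to give up. With the amino group on C9 the forecaster expected a competing donation into the carbonyl group. The forecaster argued that this stabilization of the reactant would be largely sacrificed as O1 is drawn into the ring. The repayment on the product side was expected to be only partial.

For the energies, barriers are counted from the minimum at the reactant end of the path; unless something else is named they are given in electronic energy, in the gas phase, at ωB97M-V/def2-TZVP//B3LYP-D3(BJ)/def2-SVP. On the order of the two barriers: the blind forecast that the hydrogen member would have the lower barrier holds: the barrier in electronic energy above the minimum at the reactant end of the path at ωB97M-V/def2-TZVP//B3LYP-D3(BJ)/def2-SVP in the gas phase for the hydrogen member, 40.8 kcal/mol, is lower than that for the amino member, 49.3 kcal/mol. The calculation finds that the barrier in electronic energy above the minimum at the reactant end of the path at ωB97M-V/def2-TZVP//B3LYP-D3(BJ)/def2-SVP in the gas phase of the amino member lies 8.5 kcal/mol above that of the hydrogen member. On the size of the gap: the blind forecast of 3.0 kcal/mol for the gap by which the hydrogen member would lie below the other, both barriers taken in electronic energy above the minimum at the reactant end of the path at ωB97M-V/def2-TZVP//B3LYP-D3(BJ)/def2-SVP in the gas phase, came out 5.5 kcal/mol too small.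

Now the two transition states, beginning with where each lies on its path. The calculation finds that the transition state of the amino member is late, while the transition state of the hydrogen member is central. For the end of the step, the calculation gives that the reaction energy in electronic energy between the minima at the two ends of the path at ωB97M-V/def2-TZVP//B3LYP-D3(BJ)/def2-SVP in the gas phase for the amino member, 43.9 kcal/mol, is higher than that for the hydrogen member, 29.3 kcal/mol. For the charges, bond orders are Wiberg bond orders in the IAO basis and charges are IAO charges, at B3LYP-D3(BJ)/def2-SVP. At the two atoms that join, the two members are about the same in the charge on C3 and the charge on O1, all at the transition state. And the length of the forming bond at the transition state?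

In this pair the lower barrier in electronic energy above the minimum at the reactant end of the path at ωB97M-V/def2-TZVP//B3LYP-D3(BJ)/def2-SVP in the gas phase goes with the longer C3-O1 distance at the transition state.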